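`C[Si](C)(C)[N:1]=[N+:6]=[N-:3].C[C:4](C#N)=[CH2:9]`

Let us put the bond changes on the board. Two new bonds have to be made: N1-C9 forms, and N3-C4 forms. Nothing is broken outright. On the azide side we have `C[Si](C)(C)[N:1]=[N+:6]=[N-:3]`, with the trimethylsilyl group on N1, the central nitrogen N6 carrying the formal positive charge, and the terminal nitrogen N3 carrying the formal negative charge. On the alkene side we have `C[C:4](C#N)=[CH2:9]`, where C4 bears both a methyl group and a cyano group and C9 is the unsubstituted methylene end.

Now we draw the product, `C[Si](C)(C)[N:1]1[N:6]=[N:3][C@@:4](C)(C#N)[CH2:9]1`. The silylated nitrogen N1 is joined to the methylene carbon C9, and the terminal nitrogen N3 is joined to the substituted carbon C4. The ring as drawn runs through three nitrogens and two carbons, five members. Within it, C9-C4 drops to a single bond, and N1-N6 drops to a single bond as well. The formal charges on N6 and N3 are gone in the drawing, and C4 has become a stereocentre with four different neighbours.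

What do we want to know? How high does the energy get on the way? Where on the path does the transition state lie? How long are the two new bonds there, and what bond orders do they carry? Do the bond changes come in one stage or in several?

We need conventions for all of this. For the bonding, the charges are IAO charges and the bond orders are of Wiberg's kind, in the IAO basis. For the energetics, energies are given in electronic energy at B3LYP-D3(BJ)/def2-SVP in the gas phase, unless something else is named, and a barrier is counted from the complex of the two partners.

We walk from the reactant end. On the shape of the whole walk, along the path the bonds change in one stage. The place to stop is the top, where the five reacting atoms N1, N6, N3, C4 and C9 make up the ring of the saddle point, and what we look at are the two gaps between nitrogen and carbon. As for its location, the transition state lies at 47% of the stretch of the path in which the bonds change. In the computed path, 47% into the stretch of the path in which the bonds change, the electronic energy at B3LYP-D3(BJ)/def2-SVP in the gas phase stands at 25.1 kcal/mol above the complex of the two partners; N1-C9 is 2.00 Å long (bond order 0.44), N3-C4 is 2.21 Å long (0.33). On the question of position, judged by how far the bond changes have come, the transition state is early.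

For the climb itself the calculation gives a barrier in electronic energy above the complex of the two partners at B3LYP-D3(BJ)/def2-SVP in the gas phase that comes to 25.1 kcal/mol. On the same geometries, a second treatment yields a barrier in electronic energy above the complex of the two partners at ωB97M-V/def2-TZVP//B3LYP-D3(BJ)/def2-SVP in the gas phase that comes to 27.9 kcal/mol.

Next we go on to the product end of the stretch and look at the same two contacts again, and at where the energy stands relative to our starting complex. There, 99% into the stretch of the path in which the bonds change, the electronic energy at B3LYP-D3(BJ)/def2-SVP in the gas phase stands at 2.2 kcal/mol below the complex of the two partners; N1-C9 is 1.51 Å long (bond order 0.95), N3-C4 is 1.65 Å long (0.86).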